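Bonds to make and break in `[BH3-:4][NH3+:6].N#Cc1ccc([C:2](C(F)F)=[O:1])cc1>>[BH2:4][NH2:6].N#Cc1ccc([C@@H:2](C(F)F)[OH:1])cc1`: H6-O1 and H4-C2 form, H6-N6 and B4-H4 break. The step drawn here, read from left to right, is a transfer of two hydrogens from an amine borane to a carbonyl group.

The amine borane is `[BH3-:4][NH3+:6]`. B4 and N6 are joined by a single bond, and as drawn B4 has the formal negative charge and N6 the formal positive one. Each of these two atoms carries three hydrogens and nothing else: B4 holds H4 and two others, N6 holds H6 and two others. This partner has no carbon groups at all, and the two hydrogens that leave stand on neighbouring atoms.

The carbonyl partner is `N#Cc1ccc([C:2](C(F)F)=[O:1])cc1`. C2 is the carbonyl carbon, double-bonded to O1, and O1 carries nothing besides C2. C2 has two substituents. One is a difluoromethyl group, a carbon bearing two fluorines and one hydrogen. The other is a six-membered benzene ring, and that ring has a cyano group at the position para to C2. The atoms next to C2 are therefore the difluoromethyl carbon, a ring carbon and O1.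

Now the account of the step. H4 leaves B4 and ends up on C2, so B4-H4 breaks and H4-C2 is the new bond. H6 leaves N6 and ends up on O1, so H6-N6 breaks and H6-O1 is the new bond. Both transfers belong to the one step drawn: hydrogens from the neighbouring atoms B4 and N6 go to the neighbouring atoms C2 and O1, the one on boron to carbon, the one on nitrogen to oxygen. C2-O1 drops to a single bond.

On the product side, `[BH2:4][NH2:6]` has B4 and N6 still joined, with two hydrogens on each and the formal charges gone. The other product is `N#Cc1ccc([C@@H:2](C(F)F)[OH:1])cc1`. Its O1 is a hydroxyl oxygen carrying the former H6. Its C2 carries four different substituents, namely the former H4, O1, the difluoromethyl group and the cyano-bearing ring, and it is drawn with a defined configuration.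

At B3LYP-D3(BJ)/def2-SVP in the gas phase: electronic energies, counted from the complex of the two partners; a bond's progress is the share made of its change in Wiberg bond order between the path's two ends. This step's barrier is 5.8 kcal/mol and its reaction energy -22.3 kcal/mol. At the saddle point H6-O1 measures 1.45 Å (bond order 0.23), H4-C2 measures 1.41 Å (bond order 0.39), H6-N6 measures 1.11 Å (bond order 0.66) and B4-H4 measures 1.36 Å (bond order 0.52). On the mean the four forming and breaking bonds have come 34% of their way at the saddle point; the 148 steps of its class computed alike show a median of 38%, eight of ten between 34% and 40%: this step lies at the lower edge of that span, within a point of its end. Of these steps the half with a reaction energy of -16.1 kcal/mol or under has its saddle points at a median of 37%, the other half at 39%: in this class the bonds have come less far at the saddle points of the more downhill steps; this step is of the more downhill half. Over 116 classes computed alike the classes' saddle points lie at a median of 27% in the most downhill third of the classes, by their median reaction energies (-107.7 kcal/mol to -31.9 kcal/mol), of 40% in the middle third and of 51% in the third at the uphill end (-6.0 kcal/mol to +37.8 kcal/mol); this step's class, at -16.1 kcal/mol, stands in the middle third; for related steps textbooks know this direction, the more downhill the earlier the saddle point, as the Hammond postulate. Within 4 points of the median of this step's class: there lie eight of ten or more of its steps, and so much a next step of the class has to allow for; less far the more downhill that next step is.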